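What does the barrier of the step `[CH:8]#[N+:3][NH-:5].C[C:1]([N+](=O)[O-])=[CH2:6]>>C[C@@:1]1([N+](=O)[O-])[NH:5][N:3]=[CH:8][CH2:6]1` come to in two kinds of calculation, and what allowance goes with a next step of its class?

As drawn, from left to right, this step is a 1,3-dipolar cycloaddition of a nitrile imine to an alkene.

In the nitrile imine `[CH:8]#[N+:3][NH-:5]`, each end of the three-atom chain carries one hydrogen. C8 is a carbon joined to N3 by a triple bond, and N5 is a nitrogen with a formal negative charge. N3, between them, has the formal positive charge and bears no hydrogen. The alkene `C[C:1]([N+](=O)[O-])=[CH2:6]` has two different ends. C1 carries a methyl group and a nitro group, both directly on the reacting carbon, while C6 is a methylene end with two hydrogens.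

Two bonds form. C8-C6 joins the carbon end of the nitrile imine to the methylene end of the alkene, and N5-C1 joins the nitrogen end to the carbon that holds the methyl and nitro groups. C6-C1 drops to a single bond, and C8-N3 drops from a triple to a double bond. N3-N5 is drawn as a single bond on both sides of the arrow.

The product `C[C@:1]1([N+](=O)[O-])[CH2:6][CH:8]=[N:3][NH:5]1` holds a new five-membered ring of C1, N5, N3, C8 and C6. The formal charges on N3 and N5 are gone, and the nitro group keeps its own. C1 now bears the methyl group, the nitro group, N5 and C6, and it is drawn as a stereocentre of one configuration. C6 is a ring methylene, and C8 and N5 each keep their hydrogen.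

Geometries from B3LYP-D3(BJ)/def2-SVP; on them electronic energies in the gas phase, barriers from the complex of the two partners. The two molecules first bind to a complex that lies 7.5 kcal/mol below them at B3LYP-D3(BJ)/def2-SVP; the saddle point lies above that complex and 1.0 kcal/mol below the separated molecules: hence the barriers here count from the complex. One caution: in a basis of this size each partner borrows the other's basis functions once the two are close, which lowers the complex and the transition state by a few kcal/mol against the separated molecules (basis-set superposition). 6.5 kcal/mol at B3LYP-D3(BJ)/def2-SVP, 8.5 kcal/mol at ωB97M-V/def2-TZVP: this step's barrier moves by +2.0 kcal/mol between the two. Its class, 285 steps computed alike, has a median of +1.8 kcal/mol for that change, with eight of ten from +0.5 kcal/mol to +3.1 kcal/mol: this step lies inside that span. The barrier at B3LYP-D3(BJ)/def2-SVP with the class's median added came within 1.3 kcal/mol of the barrier at ωB97M-V/def2-TZVP in eight of ten or more of these steps: allow for as much on a next step of the class. For this step too the sum came within the allowance: 8.3 kcal/mol, 0.2 kcal/mol from its barrier at ωB97M-V/def2-TZVP; taken as it is, the barrier at B3LYP-D3(BJ)/def2-SVP misses that at ωB97M-V/def2-TZVP by 2.0 kcal/mol; this step is one of the 285 steps counted.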